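As drawn, the reaction `C[CH:9]=[CH2:4].C[CH2:7][NH:5]N>>C/[CH:7]=[N:5]/N.C[CH2:9][CH3:4]` starts from propene, with a methyl group and one hydrogen on C9 and two hydrogens on the methylene end C4, and from ethylhydrazine, whose C7 bears a methyl group and whose N5 bears an amino group. The steps of one class all share one pattern of changing bonds between the same elements; in this step two carbon-hydrogen bonds form, a carbon-hydrogen bond breaks, a hydrogen-nitrogen bond breaks, a carbon-nitrogen single bond becomes a double bond and a carbon-carbon double bond becomes a single bond; the members are steps that start from two molecules, taken from a public data set and computed anew. For the class it counts which bonds change and which of them share an atom, nothing else in the molecules; no member has more than 10 non-hydrogen atoms. Propene takes up two hydrogen atoms, and ethylhydrazine gives up two. In ethylhydrazine the atoms that give up hydrogen are neighbours: C7 carries H7, the methyl group and one further hydrogen, and N5 carries H5 and the amino group. In propene the atoms that take up hydrogen are joined by the double bond C9-C4. H7 leaves C7 for C9: H7-C7 breaks and C9-H7 forms. H5 leaves N5 for C4: H5-N5 breaks and C4-H5 forms. At the saddle point the reacting atoms C7, N5, H5, C4, C9 and H7 form a ring of six atoms. The products are the hydrazone of acetaldehyde, in which C7-N5 rises to a double bond with the methyl group and the amino group drawn trans across it, and propane, in which C9-C4 drops to a single bond. Both barriers are electronic energies in the gas phase, counted from the separated molecules, on geometries from B3LYP-D3(BJ)/def2-SVP. From B3LYP/def2-SVP to B3LYP-D3(BJ)/def2-SVP this step's barrier goes from 37.6 kcal/mol to 31.9 kcal/mol: by -5.7 kcal/mol. The class's own record, 62 steps computed alike: a median move of -5.6 kcal/mol, eight of ten from -6.9 kcal/mol to -4.6 kcal/mol: this step lies inside that span. The barrier at B3LYP-D3(BJ)/def2-SVP of a next step computed alike is estimated by its barrier at B3LYP/def2-SVP with the class's median added, give or take 1.3 kcal/mol: in the class itself that held for eight of ten or more of the steps. Taken as it is, this step's barrier at B3LYP/def2-SVP misses the one at B3LYP-D3(BJ)/def2-SVP by 5.7 kcal/mol; once the median is added the distance is 0.1 kcal/mol (the sum: 32.0 kcal/mol): within the allowance. This step belongs to the 62 steps counted.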